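`CC(=O)OC[CH2:9][C:3](=O)[N:2]=[N+:8]=[N-:6]>>CC(=O)OC[CH2:9][N:2]=[C:3]=O.[N:8]#[N:6]`

`O=[C:3]([N:2]=[N+:8]=[N-:6])[CH2:9]Br>>[N:6]#[N:8].O=[C:3]=[N:2][CH2:9]Br`

Read from left to right, both reactions drawn here are of one class: each is a Curtius rearrangement.

What stays the same in both reactions is the working end of the molecule: a carbonyl carbon, C3, bonded on one side to the azide chain N2, N8, N6 and on the other to a methylene carbon, C9. Each starting molecule is an acyl azide, and the labels mean the same thing in both drawings. The acetoxymethyl member and the bromo member make the same bond changes. C9-C3 breaks and C9-N2 forms, which moves the attachment of the methylene carbon from the carbonyl carbon to nitrogen. N2-N8 breaks, which frees N8 and N6 as a molecule of dinitrogen, and N8-N6 rises to a triple bond. C3-N2 rises to a double bond.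

The one group that is changed stands on C9. In the acetoxymethyl member, C9 carries an acetoxymethyl group; in the bromo member, it carries a bromine atom. C9 is an atom where one bond breaks and another forms, and the changed group sits directly on it. The product beside the dinitrogen is an isocyanate in each member, with the changed group still on C9.

Both kinds of energy rest on the geometries computed at B3LYP-D3(BJ)/def2-SVP, and the harmonic frequencies are computed there too; two barriers that lie 1.0 kcal/mol or less apart count as too close to call; the numbers compared are barriers at B3LYP-D3(BJ)/def2-SVP in the gas phase; either member's barrier starts from the reactant at its lowest located minimum; a free energy here means 298.15 K and an ideal gas at 1 atm for every molecule.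

The barriers in electronic energy are 36.1 kcal/mol for the acetoxymethyl member and 37.3 kcal/mol for the bromo member: the acetoxymethyl member has the lower one, by 1.2 kcal/mol.

The acetoxymethyl member comes to a barrier of 32.9 kcal/mol in free energy, the bromo member to one of 33.6 kcal/mol, a gap of 0.7 kcal/mol: too close to call.

The change from electronic energy to free energy moves the acetoxymethyl member's barrier by -3.2 kcal/mol and the bromo member's by -3.7 kcal/mol; the gap between the two, counted as the bromo member's barrier less the acetoxymethyl member's, changes from +1.2 kcal/mol to +0.7 kcal/mol, by 0.5 kcal/mol.

For the 297 pairs counted in this class, which 203 reactions make up, the sizes of the moves have these medians: 3.7 kcal/mol for a barrier, 0.4 kcal/mol for a gap; for eight of ten gaps the move is 0.6 kcal/mol or less; counted over the 146 pairs whose gap is called in electronic energy: the same order in free energy in 126, the other order in none, too close to call in 20; this pair is one of those counted.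

Should a further pair of this class come up, the estimate of the gap in free energy is the gap in electronic energy, to within 0.6 kcal/mol in eight cases of ten; a single barrier is another matter: its median move, 3.7 kcal/mol, is at least twice the gap's, 0.4 kcal/mol; the 0.6 kcal/mol comes from the spread of the gaps' moves and holds nothing of the error of the harmonic treatment.

With 0.5 kcal/mol, the move of this pair's gap lies within the 0.6 kcal/mol that eight of ten keep; the acetoxymethyl member has the lower barrier in electronic energy; in free energy the two are too close to call.

How often such an estimate holds was counted on some computed cases of the class; for further cases it may hold less often.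

B3LYP-D3(BJ)/def2-SVP puts the electronic barriers too high: on the same geometries ωB97M-V/def2-TZVP gives 28.1 kcal/mol for the acetoxymethyl member and 28.6 kcal/mol for the bromo member.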